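Two bonds have to be made in `O=[N+]([O-])c1cccc([N:2]=[N+:5]=[N-:1])c1.C/[CH:8]=[CH:3]\C=O>>C[C@H:8]1[N:1]=[N:5][N:2](c2cccc([N+](=O)[O-])c2)[C@H:3]1C=O`: N2-C3 and N1-C8. None has to be broken outright, but C3-C8 drops to a single bond and N2-N5 drops to a single bond. As drawn, from left to right, this step is a 1,3-dipolar cycloaddition of an azide to an alkene.

Start with what the drawing gives. The azide sits on a benzene ring that also carries a nitro group, and the two groups stand meta to each other. Its three nitrogens run out from the ring: N2 is joined to the ring carbon, N5 is the middle atom with the formal plus charge, and N1 is the outer atom with the formal minus charge. The alkene partner is a short chain of four carbons. C3 carries the aldehyde group, C8 carries the methyl group, and the two groups are drawn cis across the double bond.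

The product is a ring of five atoms. Going round it, N2 is bonded to C3, C3 to C8, C8 to N1, N1 to N5 and N5 back to N2. N1 and N5 are drawn double-bonded in it, N2 carries the nitrophenyl group, C3 the aldehyde group and C8 the methyl group.

What I want from the calculation is the height of the climb, its place on the path, and a measure of how far the new bonds have got at the top. In the transition state the reacting atoms form a ring of five atoms, and the carbonyl group on C3 is s-trans, with its oxygen on the side of its bond to C3 away from the double bond C3-C8.

Energies are given in electronic energy at B3LYP-D3(BJ)/def2-SVP in the gas phase and a barrier is counted from the complex of the two partners, unless something else is named. The bond orders are of Wiberg's kind, in the IAO basis and the charges are IAO charges. The two distances to watch are N2-C3 and N1-C8. 2% of the way along the stretch of the path in which the bonds change, the electronic energy at B3LYP-D3(BJ)/def2-SVP in the gas phase lies 9.7 kcal/mol above the complex of the two partners; N2-C3 measures 2.53 Å (bond order 0.05), N1-C8 measures 2.56 Å (0.06).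

Where on the path does the transition state lie? The transition state is reached at 47% of the stretch of the path in which the bonds change.

How high is the barrier? The calculation finds a barrier that comes to 20.7 kcal/mol above the complex of the two partners, in electronic energy at B3LYP-D3(BJ)/def2-SVP in the gas phase. Beside it stands a barrier that comes to 25.2 kcal/mol above the complex of the two partners, in electronic energy at ωB97M-V/def2-TZVP//B3LYP-D3(BJ)/def2-SVP in the gas phase.

How much of their change have the two new bonds made at the transition state? Early or late is judged here by the bond orders: on average the two forming bonds have come 39% of their way at the transition state (early under 40%, late over 60%), which makes it early; the place on the way, in per cent of the stretch, is a second measure. Along the path the bonds change in one stage.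

Back to N2-C3 and N1-C8 once more. 97% of the way along the stretch of the path in which the bonds change, the electronic energy at B3LYP-D3(BJ)/def2-SVP in the gas phase lies 4.1 kcal/mol below the complex of the two partners; N2-C3 measures 1.62 Å (bond order 0.87), N1-C8 measures 1.51 Å (0.95). The path goes on beyond the point at 97% of that stretch: the energy there is still 12.4 kcal/mol above the minimum at the product end of the path. The calculation gives a reaction energy that comes to -16.5 kcal/mol between the minima at the two ends of the path, in electronic energy at B3LYP-D3(BJ)/def2-SVP in the gas phase.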